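`COC(OC)/[CH:9]=[CH:1]\[CH2:5][O:7][C:3]#[N:8]>>COC(OC)[C@@H:9]([CH:1]=[CH2:5])[N:8]=[C:3]=[O:7]`

`CC(C)O/[CH:9]=[CH:1]\[CH2:5][O:7][C:3]#[N:8]>>CC(C)O[C@@H:9]([CH:1]=[CH2:5])[N:8]=[C:3]=[O:7]`

The two reactions shown share their class: either one, taken from left to right as drawn, is a [3,3]-sigmatropic rearrangement of an allylic cyanate or thiocyanate to an isocyanate or isothiocyanate.

Both reactions share the same six labelled atoms, and on each left-hand side these form one chain: C9 is double-bonded to C1, C1 is joined to the methylene carbon C5, C5 to O7, and O7 to C3, the carbon of a cyano group that ends in N8. On each right-hand side the connections differ: C9 bears a vinyl group made up of C1 and C5, and it also bears N8, the nitrogen of an isocyanate group whose carbon is C3 and whose oxygen is O7. The bond N8-C9 forms, and the bond O7-C5 breaks. Among the bonds that remain, C1-C9 drops to a single bond and C5-C1 rises to a double bond; N8-C3 drops from a triple to a double bond, and C3-O7 rises to a double bond. The one group that is changed sits on C9: the dimethoxymethyl member has a dimethoxymethyl group, joined through a carbon that bears two methoxy groups, and the isopropoxy member has an isopropoxy group, joined through its oxygen. On both sides this group stands directly on C9, an atom whose bonds change: on the left-hand side C9 ends the C1-C9 double bond, and on the right-hand side it carries the N8-C9 bond as well.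

The level B3LYP-D3(BJ)/def2-SVP and electronic energy are common to the four reaction energies; the structures of reactants and products were optimised once, in the gas phase, and both media use them; right-hand side less left-hand side, taken between the reactant and the product, each at its lowest located minimum: that is either member's reaction energy; two reaction energies within 1.0 kcal/mol of each other are too close to call; otherwise the more negative one is named as the lower. The dimethoxymethyl member has a reaction energy of -30.8 kcal/mol in the gas phase, the isopropoxy member one of -25.0 kcal/mol; the two differ by 5.8 kcal/mol, with the dimethoxymethyl member the lower. For the reaction energy in a conductor-like polarizable continuum model of acetonitrile the calculation returns -27.8 kcal/mol for the dimethoxymethyl member and -21.7 kcal/mol for the isopropoxy member; the difference comes to 6.1 kcal/mol, and the lower value belongs to the dimethoxymethyl member. Run the isopropoxy member's reaction forwards and the dimethoxymethyl member's backwards, on paper: the energy of that exchange is the isopropoxy member's reaction energy less the dimethoxymethyl member's. As the medium changes, the dimethoxymethyl member's reaction energy shifts by +3.0 kcal/mol, the isopropoxy member's by +3.3 kcal/mol; with its sign, the difference is +5.8 kcal/mol before and +6.1 kcal/mol after the change, 0.3 kcal/mol apart. For this class the count runs over 205 pairs, which draw on 147 reactions: the median shift of a reaction energy is 2.8 kcal/mol in size, the median change of a difference 0.5 kcal/mol; eight in ten differences change by 1.0 kcal/mol or less; ranking is possible in the gas phase for 151 pairs: in the conductor-like model of acetonitrile the ranking comes out the same in 136, opposite in none, too close to call in 15; this pair is part of that count. For one more pair from the class, no correction is applied: the difference in the gas phase is taken over in the conductor-like model of acetonitrile, and eight times out of ten that misses by 1.0 kcal/mol or less; the ranking is kept in 136 of 151 ranked pairs; one reaction energy alone shifts by 2.8 kcal/mol in the median, at least double the 0.5 kcal/mol of a difference; agreement between the two settings is counted; the accuracy of the continuum model is a separate matter. Held against that rule, this pair's difference changes by 0.3 kcal/mol, within the rule's 1.0 kcal/mol; and the dimethoxymethyl member keeps the lower reaction energy from the gas phase to the conductor-like model of acetonitrile.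

How often such an estimate holds was counted on some computed cases of the class; for further cases it may hold less often.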